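Look at the reaction as drawn: `C1CC1Cc1nnc2[c:5](c(ccn12)OCc1cccc(-c2ccccc2)c1)[Cl:1].[O-:8][c:4]1ccccc1>>[Cl-:1].O(Cc1cc(ccc1)-c1ccccc1)c1[c:5]([O:8][c:4]2ccccc2)c2nnc(CC3CC3)n2cc1`. You can read a good deal off it. C5 carries Cl1 and sits in the six-membered ring, between the carbon that bears the ether oxygen and the carbon shared with the five-membered ring. That five-membered ring holds three nitrogens, and one of its carbons carries the cyclopropylmethyl group. And the other partner? O8 bears the formal negative charge and is bonded to C4 of a phenyl ring. In kind, the step is an attack by an anionic nucleophile on a halogen-bearing aromatic carbon.

Which bonds have to change? C5-O8 forms and Cl1-C5 breaks, both at the same carbon. So what do you ask of the transition state? How long are these two bonds there, how far has each changed, and which partner gives electrons?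

Take the lengths. The substrate has Cl1-C5 measuring 1.72 Å at the reactant end. The saddle point shows C5-O8 of length 1.77 Å and Cl1-C5 at 1.77 Å at the transition state. On the product side you find C5-O8 at 1.37 Å in the path's last minimum.

Now a note on terms: GFN2-xTB yielded the Wiberg bond orders and the charges. How far has each bond changed, then? The saddle point has a C5-O8 bond order of 0.49 in the transition structure and a Cl1-C5 bond order of 0.93. What about the bond between O8 and its ring? Inside the phenoxide you find a C4-O8 bond order of 1.16. Look next at the two partners: the phenoxide has given up charge at the saddle point, and the substrate has taken up charge at the saddle point.

What is the barrier? For the energies, barriers count from the two partners' complex, as gas-phase free energy (low modes treated after Grimme, 1 atm and 298 K), save where noted. Both geometries and energies were obtained with OrbMol v2 (a neural network potential). For this step the calculation shows a 30.6 kcal/mol barrier. And where does the step end? The computed profile gives a -16.9 kcal/mol reaction energy from start to end of the path, the products lying together as one complex. The path started from one starting conformer. The potential imitates ωB97M-V/def2-TZVPD. To agree with DFT on like steps, the energy of the saddle point was lowered by three tenths of a kcal/mol.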